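`c1cc([C@H:4]2[CH:6]=[CH:3][CH2:1]2)ccn1`

Which bonds are made and broken among the labelled atoms C1, C3, C4 and C6 in `c1cc([C@H:4]2[CH:6]=[CH:3][CH2:1]2)ccn1>>c1cc(/[CH:4]=[CH:6]/[CH:3]=[CH2:1])ccn1`?

The step drawn here, read from left to right, is an electrocyclic ring opening of a cyclobutene.

What does the reactant contain? Its four-membered carbon ring runs C4, C6, C3, C1 and back to C4. C6 and C3 share the ring's double bond, and each bears one hydrogen. C1 is a methylene carbon, bonded to C3 and to C4 by single bonds. C4 bears one hydrogen and a pyridine ring, attached through the ring carbon opposite the nitrogen. With that hydrogen, the pyridine ring, C1 and C6 as its four different substituents, C4 is a stereocentre, and the structure is drawn with one defined configuration.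

Which bond is broken? C4-C1 breaks. This is the one bond on the list that is lost outright, and it joins the two saturated ring carbons. No new pair of atoms becomes bonded, and no hydrogen moves from one atom to another. Reactant and product are therefore isomers, and both are drawn with no formal charge.

Which bonds change their order? There are three of them, and all lie in the chain that remains. C6-C3 drops to a single bond. C4-C6 rises to a double bond. C3-C1 rises to a double bond.

What is new in the product? The four-membered ring is gone, and an open chain of four carbons carries two double bonds separated by one single bond. C1 is now a terminal methylene group. C4 is now a trigonal alkene carbon and no longer a stereocentre, and the new double bond at C4 is drawn trans, with the pyridine ring and C3 on opposite sides. The pyridine ring itself carries the same bonds on both sides of the arrow.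

Counted from the reactant at its lowest located minimum; in this class one molecule passes through the saddle point; all at B3LYP-D3(BJ)/def2-SVP, geometries and harmonic frequencies too, as an ideal gas at 298.15 K and 1 atm. The Gibbs free energy of activation is the electronic barrier plus the changes in zero-point energy and thermal enthalpy, plus the entropy term, which is minus the temperature times the change in entropy. This reaction's barrier: 28.1 kcal/mol in electronic energy, 26.8 kcal/mol in free energy; the correction is -1.3 kcal/mol. In the 208 reactions counted for this class the median correction is -1.8 kcal/mol, four in five from -2.5 kcal/mol to -1.3 kcal/mol; here it lies at the upper end of that range. For a further reaction of the class: its electronic barrier less 1.8 kcal/mol, margin 0.7 kcal/mol: enough in at least four of five counted reactions. 28.1 kcal/mol less 1.8 kcal/mol leaves 26.3 kcal/mol; computed: 26.8 kcal/mol; the gap, 0.5 kcal/mol, lies inside the margin.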